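On seeing `CC[C:3](=[O:5])/[C:2](c1ncco1)=[C:9](/C)[O:1][C:8](C)=O>>CC/[C:3]([O:5][C:8](C)=O)=[C:2](\c1ncco1)[C:9](C)=[O:1]`, the forecaster reasoned that the acetyl carbon C8 would move from the enol oxygen O1 to the ketone oxygen O5 in one concerted shift. As drawn, from left to right, this step is a 1,5-shift of an acyl group between the two oxygens of an enol ester of a 1,3-dicarbonyl compound.

What does the drawing itself show? O1 sits on C9 and O5 on C3, and C2, which carries the oxazole ring, links C9 to C3. C3 bears an ethyl group and C9 a methyl group. The O5-C8 bond forms and the O1-C8 bond breaks. Along the skeleton, C3-C2 rises to a double bond and C2-C9 drops to a single bond. C9-O1 rises to a double bond and O5-C3 drops to a single bond.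

How high should the climb be? The forecaster pictured C8 bending out of its plane as both oxygens bind to it partially. It reasoned that O1 would have to give up its conjugation with the ester carbonyl. It also judged the incoming ketone oxygen to be a poor nucleophile. The forecaster concluded that these costs would set the barrier.

How long should the two partial bonds be? The forecaster expected O1-C8 to be clearly stretched at the saddle point. It expected O5-C8 to be a little longer because the ketone oxygen should be the weaker partner at that stage.

Where should the saddle point lie along the path? The forecaster argued that one enol ester plus ketone would be exchanged for another of the same type. It assumed that the groups on the two sides would favour neither end. The two sides should then be nearly symmetric, and the transition state should be central.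

Now the energy. Unless something else is named, an energy here is an electronic energy at PBE0-D3(BJ)/def2-SVP on geometries from B3LYP-D3(BJ)/def2-SVP in the gas phase, and a barrier is counted from the minimum at the reactant end of the path. Between the two ends, the step has a reaction energy of -0.2 kcal/mol in electronic energy between the minima at the two ends of the path at PBE0-D3(BJ)/def2-SVP//B3LYP-D3(BJ)/def2-SVP in the gas phase. The climb itself comes out as a 9.9 kcal/mol barrier in electronic energy above the minimum at the reactant end of the path at PBE0-D3(BJ)/def2-SVP//B3LYP-D3(BJ)/def2-SVP in the gas phase. The blind forecast of 28.0 kcal/mol for the barrier in electronic energy above the minimum at the reactant end of the path at PBE0-D3(BJ)/def2-SVP//B3LYP-D3(BJ)/def2-SVP in the gas phase came out 18.1 kcal/mol too high.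

Next comes the geometry, beginning with the new bond. The step ends with O5-C8 at 1.39 Å at the product end of the path, and the optimised saddle point has O5-C8 at 1.74 Å at the transition state. The forecast of 1.95 Å for O5-C8 came out 0.21 Å too long.

The bond that breaks is the other half of the question. The path starts with O1-C8 at 1.38 Å at the reactant end of the path, and the saddle point has O1-C8 at 1.71 Å at the transition state. The forecast of 1.90 Å for O1-C8 came out 0.19 Å too long. O5-C8 at the transition state, 1.74 Å, and O1-C8, 1.71 Å, are about the same.

What happens to the electrons on the migrating unit and its two oxygens? Charges are IAO charges and bond orders are Wiberg bond orders in the IAO basis, at B3LYP-D3(BJ)/def2-SVP. The migrating carbon starts with 0.54 e on C8 at the reactant end of the path, and the saddle point has 0.55 e on C8 at the transition state. The oxygen that receives it starts with -0.41 e on O5 at the reactant end of the path and shows -0.38 e on O5 at the transition state. The oxygen that lets it go starts with -0.34 e on O1 at the reactant end of the path and shows -0.37 e on O1 at the transition state.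

The last question is how far the bonds have come. Within the carbon chain, the saddle point has C3-C2 with a bond order of 1.30 and C2-C9 with a bond order of 1.28. Toward the two oxygens, the chain has C9-O1 with a bond order of 1.42 and O5-C3 with a bond order of 1.43. The migrating carbon is held by O5-C8 with a bond order of 0.46 and O1-C8 with a bond order of 0.49. O5-C8 has covered 48% of the way to its product bond order, and O1-C8 has covered 51% of the way to its product bond order. On average the two forming and breaking bonds stand at 50% of their change in bond order. The blind forecast that the transition state would be central holds: the saddle point is central.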